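Picture what the forecaster had in front of it: the drawn reactant, the drawn product, the list of bonds that change, and the name of the method. What did it lack? Every number of the calculation. You can put yourself in the same seat by looking at the reaction, `[H]/N=[CH:2]\[O:6][C:8](C(N)=O)=[CH2:9]>>[H]/N=[CH:2]\[CH2:9][C:8](C(N)=O)=[O:6]`.

Read the drawing with me. In the reactant, C2 is the imine carbon, and it is bonded to O6. O6 is bonded to C8, which bears the primary amide group and a double bond to the methylene carbon C9. In the product, C2 is bonded to C9. So C2-O6 breaks and C2-C9 forms. C8-C9 drops to a single bond, and C8-O6 rises to a double bond. How many atoms take part? Four: C2, O6, C8 and C9, and at the transition state they form a ring of four atoms.

What did the forecaster make of this? The forecaster reasoned that a four-centred shift of this kind would be geometrically and electronically difficult. It thought that the lone pair on the imine nitrogen could help the overlap at the migrating carbon, and it expected this to ease part of the difficulty. The forecaster judged that the tight four-membered arrangement would nevertheless keep the barrier in the range it associated with acyl-type migrations of this sort. It reasoned that the amide on C8 would pull electron density from C9, and that this would keep the barrier from being lower. For the geometry, the forecaster expected both partial bonds to be long, with bond making and bond breaking fairly synchronous. It thought the step would give off energy, and it expected this to pull the transition state only slightly toward the reactant. The forecaster concluded that the transition state would be central.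

Now the calculation, geometry first. The saddle point shows C2-O6 at 2.07 Å and C2-C9 at 2.40 Å at the transition state. How far has each bond changed there? A word on terms: by bond order is meant the Wiberg bond order in the IAO basis, by charge the IAO charge, at B3LYP-D3(BJ)/def2-SVP on the data set's geometries. The calculation gives a C2-O6 bond order of 0.24 at the transition state and a C2-C9 bond order of 0.20. On how far each has come: C2-O6 has made 78% of its change in bond order, and C2-C9 has made 19% of its change in bond order. At the transition state, C2-C9 is less advanced than C2-O6. So bond making and bond breaking are less synchronous than the forecaster expected. On the average of the two: the two forming and breaking bonds have made 49% of their change in bond order on average at the transition state. The other two bonds of the ring show a C8-C9 bond order of 1.45 and a C8-O6 bond order of 1.24. Where does the charge sit? The calculation gives C2 with a charge of 0.21 e, C9 with a charge of -0.38 e and O6 with a charge of -0.56 e.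

Now you need energies, and a convention for them: energies are given in electronic energy at B3LYP-D3/TZVP in the gas phase, unless something else is named, and a barrier is counted from the reactant as the data set optimised it on its own. The RGD1 data set reports no path followed from this saddle point at a DFT level; it assigned the saddle point to this reaction with a trained classifier; the energies, at B3LYP-D3/TZVP, are the set's own, and the bond orders and charges are ours, at B3LYP-D3(BJ)/def2-SVP on the set's geometries. The data set lists this step in the opposite direction: the side told here as the reactant is the one that it lists as the product, and the barrier told here is counted from the data set's own energies of the saddle point and of that side.

How high is the climb? The calculation gives a barrier of 54.5 kcal/mol in electronic energy at B3LYP-D3/TZVP in the gas phase (above the reactant as the data set optimised it on its own). Between the two sides it gives a reaction energy of -10.1 kcal/mol in electronic energy at B3LYP-D3/TZVP in the gas phase (between the molecules of the two sides, each as the data set optimised it on its own). For the back reaction it gives a reverse barrier of 64.7 kcal/mol in electronic energy at B3LYP-D3/TZVP in the gas phase (above the product as the data set optimised it on its own).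

That leaves the verdicts, item by item. On the barrier: the blind forecast of 38.0 kcal/mol for the barrier in electronic energy at B3LYP-D3/TZVP in the gas phase (above the reactant as the data set optimised it on its own) came out 16.5 kcal/mol too low. On the breaking bond: the blind forecast of 1.85 Å for C2-O6 at the transition state came out 0.22 Å too short. On the forming bond: the forecast of 2.05 Å for C2-C9 came out 0.35 Å too short. On the position of the transition state: the blind forecast that the transition state would be central holds: this is a central transition state.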